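Which bonds have to be made and broken in `C[c:5]1[n:10][cH:6][cH:1][n:3][n:7]1.N#CC[CH:11]=[CH2:4]>>C[C@:5]12[N:10]=[CH:6][C@H:1]([N:3]=[N:7]1)[CH2:4][C@@H:11]2CC#N`, and what does each side of the step hold? The step drawn here, read from left to right, is a Diels-Alder reaction of an azine with an alkene or allene.

Two bonds have to be made, C5-C11 and C1-C4, and none has to be broken outright. The left side holds two molecules. The first, `C[c:5]1[n:10][cH:6][cH:1][n:3][n:7]1`, is a methyl-substituted triazine, a six-membered ring of three nitrogen and three carbon atoms. The second, `[CH2:4]=[CH:11]CC#N`, is a terminal alkene with a cyanomethyl group, and its double bond is C11-C4. The right side holds one molecule, the bicyclic `C[C@@:5]12[N:10]=[CH:6][C@@H:1]([CH2:4][C@@H:11]1CC#N)[N:3]=[N:7]2`, in which C5 and C1 are the bridgeheads, joined by three bridges of two atoms each. C5-C11 joins the ring carbon with the methyl group to the alkene carbon with the cyanomethyl group. C1-C4 joins a ring carbon bearing hydrogen to the methylene end of the alkene. C11-C4 drops to a single bond, as do the ring bonds C5-N7, C5-N10, N3-C1 and C6-C1. N7-N3 and N10-C6 each rise to a double bond. The product is drawn with a defined configuration at C5, C1 and C11.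

Energies, geometries and harmonic frequencies alike come from B3LYP-D3(BJ)/def2-SVP, gas phase; both reaction energies are differences between the separate, relaxed molecules of the two sides, product side less reactant side; throughout this class two molecules become one. The correction of this step is +4.4 kcal/mol: its reaction energy is -14.6 kcal/mol in electronic energy and -10.2 kcal/mol with zero-point energy. The correction is a change in zero-point energy, the energy that every vibration keeps even at absolute zero: two molecules end as one, so free motion has turned into further vibrations, and the product side holds more zero-point energy. For the 22,029 computed steps of whatever class in which two molecules become one, the largest with 28 non-hydrogen atoms, around a median of +4.5 kcal/mol, four in five of the corrections lie from +3.4 kcal/mol to +5.6 kcal/mol; so a step of no known class is estimated by its electronic reaction energy plus 4.5 kcal/mol, with 1.1 kcal/mol as the margin. That margin comes from the classes counted, most of them cycloadditions, and holds less often outside them. Within the class, over 586 counted steps, the correction has its median at +4.1 kcal/mol; +3.6 kcal/mol to +4.6 kcal/mol holds four of five; the step told here stands inside that range. With the class known, add 4.1 kcal/mol to a further step's electronic reaction energy to get the one with zero-point energy, with a margin of 0.5 kcal/mol, that range's farthest reach from its median; such a margin covers the correction alone and says nothing of how accurate either reaction energy is. Worked on this step, the rule by the count of molecules gives -10.1 kcal/mol; computed: -10.2 kcal/mol; 0.1 kcal/mol apart, inside the count's margin of 1.1 kcal/mol. With the class known, -14.6 kcal/mol plus 4.1 kcal/mol comes to -10.5 kcal/mol, which leaves 0.3 kcal/mol to the computed -10.2 kcal/mol, inside the class's margin of 0.5 kcal/mol; the nearer estimate is the coarser one.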